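The bonds that have to be broken in `CC1(C)C[C@H:3]2[CH:9]=[CH:6][C@@H:7]1[C:2](=O)[O:1]2>>O=[C:2]=[O:1].CC1(C)C[CH:3]=[CH:9][CH:6]=[CH:7]1` are C7-C2 and C3-O1. As drawn, from left to right, this step is a retro-Diels-Alder loss of carbon dioxide from the bicyclic adduct of a 2-pyrone and an alkene. The reactant is a bridged bicyclic lactone: a six-membered carbocycle whose two bridgehead carbons are spanned by an ester bridge. C3 and C7 are these bridgeheads, each bearing one hydrogen; the ring oxygen O1 is attached to C3, and the carbonyl carbon C2 is attached to C7. C9 and C6 are the alkene carbons of the second bridge, between C3 and C7. The product side holds two molecules: carbon dioxide, built from C2, O1 and the carbonyl oxygen of the lactone, and a six-membered carbocyclic diene. Every bond on the product side joins atoms that are already bonded on the reactant side. O1-C2 rises to a double bond. C9-C3 and C7-C6 each rise to a double bond, and C6-C9 drops to a single bond, which leaves the two new alkene units of the diene joined through that bond. The carbon bonded to C7 bears two methyl groups, and a methylene group is bonded to C3. C3 and C7 are stereocentres in the lactone and alkene carbons in the diene. Energies, geometries and harmonic frequencies alike come from B3LYP-D3(BJ)/def2-SVP, gas phase; the class is one in which one molecule becomes two; both reaction energies are taken between the separate, relaxed molecules of the two sides, the reactant side's energy being taken off the product side's. A correction of -3.8 kcal/mol leads from this step's reaction energy of -3.0 kcal/mol in electronic energy to -6.8 kcal/mol with zero-point energy. The correction is a change in zero-point energy, the energy that every vibration keeps even at absolute zero: two molecules made from one have fewer vibrations together than the one had. Over 8,144 computed steps of every class in which one molecule becomes two (up to 24 non-hydrogen atoms), the middle one of the corrections is -3.8 kcal/mol; four in five stay between -5.0 kcal/mol and -2.4 kcal/mol; where no class is known, take 3.8 kcal/mol off the electronic reaction energy and keep a margin of 1.4 kcal/mol. In this one class 384 steps are counted: median correction -3.6 kcal/mol, four fifths of them between -3.8 kcal/mol and -3.1 kcal/mol; this step's own correction lies at the lower end of that range. The reaction energy with zero-point energy of a further step of this class is estimated by its electronic reaction energy less 3.6 kcal/mol, the margin being 0.5 kcal/mol (how far that range reaches from its median); both margins are on the correction between the two kinds of energy, neither on the level's own error. For this step the coarser estimate, -6.8 kcal/mol, meets the computed value to the tenth. By the class's median, -3.0 kcal/mol less 3.6 kcal/mol, the estimate for this step is -6.6 kcal/mol: a gap of 0.2 kcal/mol to the computed -6.8 kcal/mol, inside the class's margin of 0.5 kcal/mol; the nearer estimate is the coarser one.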